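The forecaster thought at once of the ring: it reasoned that a hydrogen handed directly between two carbon atoms within so small a cycle would be poorly placed for overlap. A costly step was therefore expected.

What do the structures themselves show? The reactant is `[H]/N=C/[C:6](=O)[CH2:8][CH:2](C)C`, and the products are `C[C:2](C)=[CH2:8]` and `[H]/N=C/[CH:6]=O`. C6-H2 forms, C2-H2 breaks and C8-C6 breaks. C2-C8 rises to a double bond. The four reacting atoms H2, C2, C8 and C6 make up a ring of four at the saddle point.

What did the forecaster think would ease the cost? The forecaster argued that the two methyl groups on the carbon giving up the hydrogen would support the emerging alkene and weaken the bond to that hydrogen. It reasoned that the carbonyl carbon, flanked by oxygen and the imine, would welcome a hydrogen of hydridic character. The barrier was still expected to be a demanding one.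

Where did the forecaster place the saddle point? The forecaster held that the carbon-carbon bond to be cut is strong and that the two fragments would lie above the reactant in energy. It concluded that the transition state would be central. The hydrogen was expected to be about equally shared between its two carbon atoms.

How is the hydrogen placed in the calculated geometry? The calculation gives C6-H2 at 1.21 Å and C2-H2 at 1.79 Å and C8-C6 at 1.65 Å at the transition state. On the two bonds to hydrogen: C2-H2 at the transition state, 1.79 Å, is longer than C6-H2, 1.21 Å.

How far has each bond come? A word on definitions belongs here: the charges are IAO charges and the bond orders are of Wiberg's kind, in the IAO basis, at B3LYP-D3(BJ)/def2-SVP on the data set's geometries. For the bonds to hydrogen, C6-H2 has made 74% of its change in bond order at the transition state, and C2-H2 has made 82% of its change in bond order. For the carbon-carbon bond, C8-C6 has made 24% of its change in bond order. The calculation also gives a synchronicity of 0.70 at the transition state.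

How high is the barrier? The convention comes before the energies: unless something else is named, an energy here is an electronic energy at B3LYP-D3/TZVP in the gas phase, and a barrier is counted from the reactant as the data set optimised it on its own. The energies are the RGD1 data set's own, at B3LYP-D3/TZVP; the set assigned the saddle point to this reaction with a trained classifier and reports no path followed from it at a DFT level; bond orders and charges are ours, at B3LYP-D3(BJ)/def2-SVP on the data set's geometries. The calculation gives a 67.6 kcal/mol barrier in electronic energy at B3LYP-D3/TZVP in the gas phase (above the reactant as the data set optimised it on its own). For the two sides it gives a reaction energy of 26.9 kcal/mol in electronic energy at B3LYP-D3/TZVP in the gas phase (between the molecules of the two sides, each as the data set optimised it on its own). The way back has a 40.7 kcal/mol reverse barrier in electronic energy at B3LYP-D3/TZVP in the gas phase (above the separate products, each as the data set optimised it on its own).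

What became of each guess? On the barrier: the blind forecast of 75.0 kcal/mol for the barrier in electronic energy at B3LYP-D3/TZVP in the gas phase (above the reactant as the data set optimised it on its own) came out 7.4 kcal/mol too high. On the forming bond: the blind forecast of 1.35 Å for C6-H2 at the transition state came out 0.14 Å too long, which counts as a hit. On the breaking bond to hydrogen: the forecast of 1.45 Å for C2-H2 came out 0.34 Å too short. On the position of the saddle point: the blind forecast that the transition state would be central does not hold: the transition state is late.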